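`N#C[C:3]([CH:1]=[CH2:7])=[CH2:8].C=C[CH:5]=[O:9]`

The ring in which the bonds change has six atoms: C7, C1, C3 and C8 of the diene `C=CC(=C)C#N`, and C5 and O9 of the aldehyde group of `C=CC=O`. With labels the whole step is `N#C[C:3]([CH:1]=[CH2:7])=[CH2:8].C=C[CH:5]=[O:9]>>C=C[C@@H:5]1[CH2:8][C:3](C#N)=[CH:1][CH2:7][O:9]1`.

Which bonds are new? C8-C5 forms and C7-O9 forms, so the carbon-oxygen double bond of the second molecule is what adds across the ends of the diene, while its vinyl group stays as a substituent on C5. The cyano group stays on C3.

What happens to the bonds that were already there? C8-C3 drops to a single bond, and so does C1-C7. C5-O9 drops to a single bond as well. C3-C1 rises to a double bond. The product `C=C[C@@H]1CC(C#N)=CCO1` is a six-membered ring with one oxygen atom in it. The saddle point located for this step has the endo shape.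

How high does this saddle point lie, and does the answer depend on who is asked? One geometry can be given an energy in several ways, and each way yields its own number. A convention comes before any number: the level is ωB97M-V/def2-TZVP//B3LYP-D3(BJ)/def2-SVP in the gas phase and the energies are given in electronic energy, unless something else is named; a barrier is counted from the separated molecules.

What is the height under that convention? The calculation arrives at a barrier of 28.0 kcal/mol in electronic energy above the separated molecules at ωB97M-V/def2-TZVP//B3LYP-D3(BJ)/def2-SVP in the gas phase.

What do the other levels make of the same geometries? Set side by side, the barrier in electronic energy above the separated molecules in the gas phase, always with the saddle point and the minima on both sides as optimised at B3LYP-D3(BJ)/def2-SVP, comes to 22.2 kcal/mol at B3LYP-D3(BJ)/def2-SVP, 29.0 kcal/mol at B3LYP/6-31G(d), 26.5 kcal/mol at M06-2X/6-311+G(d,p), 27.4 kcal/mol at M06-2X/def2-TZVP and 28.0 kcal/mol at ωB97M-V/def2-TZVP.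

How does each stand against the level at which the geometries were optimised? To begin, in electronic energy in the gas phase, the change from B3LYP-D3(BJ)/def2-SVP to B3LYP/6-31G(d)//B3LYP-D3(BJ)/def2-SVP raises the barrier, counted from the separated molecules, by 6.8 kcal/mol. Next, in electronic energy in the gas phase, the change from B3LYP-D3(BJ)/def2-SVP to M06-2X/6-311+G(d,p)//B3LYP-D3(BJ)/def2-SVP raises the barrier, counted from the separated molecules, by 4.3 kcal/mol. Then, in electronic energy in the gas phase, the change from B3LYP-D3(BJ)/def2-SVP to M06-2X/def2-TZVP//B3LYP-D3(BJ)/def2-SVP raises the barrier, counted from the separated molecules, by 5.2 kcal/mol.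

What does a surrounding medium do to the number? Here the computed answer comes in four parts. Going from the gas phase to a conductor-like polarizable continuum model of toluene at B3LYP-D3(BJ)/def2-SVP, in electronic energy, moves the barrier, counted from the separated molecules, by 0.8 kcal/mol, which counts as about the same. Going from the gas phase to the SMD (solvation model based on density) continuum model of toluene at B3LYP-D3(BJ)/def2-SVP, in electronic energy, moves the barrier, counted from the separated molecules, by 0.5 kcal/mol, which counts as about the same.

And the second solvent? Going from the gas phase to the SMD (solvation model based on density) continuum model of acetonitrile at B3LYP-D3(BJ)/def2-SVP, in electronic energy, moves the barrier, counted from the separated molecules, by 0.5 kcal/mol, which counts as about the same. Going from the gas phase to a conductor-like polarizable continuum model of acetonitrile at B3LYP-D3(BJ)/def2-SVP, in electronic energy, raises the barrier, counted from the separated molecules, by 1.5 kcal/mol.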